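Notes to self on the nitroso cycloaddition case. What the forecaster could see: the two drawn molecules, the product, the list of bonds that change, the method and the medium. What it could not see: any energy, any length, any bond order from the calculation.

The structures, then. Partner A is `[CH2:2]=[CH:1][C:6](=[CH2:4])OC(C)=O`, which bears C1, C2, C4 and C6, and partner B is `C[N:9]=[O:3]`, which bears O3 and N9. The whole reaction reads `CC(=O)O[C:6]([CH:1]=[CH2:2])=[CH2:4].C[N:9]=[O:3]>>CC(=O)O[C:6]1=[CH:1][CH2:2][N:9](C)[O:3][CH2:4]1`. In partner A an acetoxy group sits on C6, and C6 carries both the vinyl arm made of C1 and C2 and the methylene end C4. In partner B a methyl group sits on N9, which is doubly bonded to O3. C2-N9 forms and C4-O3 forms. As drawn, C2-C1 drops to a single bond, C6-C4 drops to a single bond, N9-O3 drops to a single bond, and C1-C6 rises to a double bond. The product is `CC(=O)OC1=CCN(C)OC1`, a six-membered ring that holds nitrogen and oxygen side by side.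

Now the forecast. The forecaster reasoned that the ester oxygen on C6 would push up the occupied level of the diene. It thought the nitroso partner would have a low empty level and should therefore react readily. The forecaster argued that nitrogen would carry the larger share of that empty orbital, so the bond to nitrogen was expected to be the shorter of the two new contacts while the bond to oxygen should stay longer. For the barrier, the forecaster assumed a small electronic climb, and it reasoned that the cost of bringing two molecules into one would make up the rest of the free energy. The forecaster judged that both new bonds would still be far from their product values and that the diene would keep much of its starting shape, so it expected an early transition state.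

On to the calculated saddle point, geometry before energy. The reacting atoms form a ring of six atoms there, in the endo arrangement. For the contact at nitrogen, the optimised structure has a C2-N9 distance of 1.92 Å at the transition state, to be set against a C2-N9 distance of 1.46 Å at the product end of the path. The blind forecast of 2.10 Å for C2-N9 at the transition state was 0.18 Å too long. At the oxygen end the same structure shows a C4-O3 distance of 2.70 Å, and the path finishes with a C4-O3 distance of 1.42 Å at the product end of the path. On this second length: the blind forecast of 2.30 Å for C4-O3 at the transition state was 0.40 Å too short.

How far have the bonds come? A convention for my later self: by bond order is meant the Wiberg bond order in the IAO basis, by charge the IAO charge, at B3LYP-D3(BJ)/def2-SVP. With that in hand, C2-N9 stands at 43% of its change in bond order at the transition state, and C4-O3 stands at 11% of its change in bond order. For the pair, on average the two forming bonds stand at 27% of their change in bond order. The imaginary mode is worth a look too: C2-N9 makes up 98% of the stretching of the two forming bonds in the imaginary mode. As for where the saddle point lies on the path, the blind forecast that the transition state would be early holds: this is an early transition state.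

Energy comes at the end. The bookkeeping is this: barriers are counted from the separated molecules; unless something else is named they are given in free energy (harmonic, 1 M), in the gas phase, at ωB97M-V/def2-TZVP//B3LYP-D3(BJ)/def2-SVP. The bare climb at the geometry level is a 2.3 kcal/mol barrier in electronic energy above the separated molecules at B3LYP-D3(BJ)/def2-SVP in the gas phase. It can be taken apart by fragment: the electronic distortion energy of partner B at B3LYP-D3(BJ)/def2-SVP in the gas phase, 2.1 kcal/mol, is smaller than that of partner A, 11.4 kcal/mol. Against that stands an electronic interaction energy of -11.3 kcal/mol between the two distorted partners at the transition state at B3LYP-D3(BJ)/def2-SVP in the gas phase. The number to remember for this reaction is a 25.2 kcal/mol barrier in free energy (harmonic, 1 M) above the separated molecules at ωB97M-V/def2-TZVP//B3LYP-D3(BJ)/def2-SVP in the gas phase. Regarding that height, the blind forecast of 16.0 kcal/mol for the barrier in free energy (harmonic, 1 M) above the separated molecules at ωB97M-V/def2-TZVP//B3LYP-D3(BJ)/def2-SVP in the gas phase was 9.2 kcal/mol too low.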